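Let us put the step on the board: `C[N-:2][N+:9]#[C:5]C(F)(F)F.C[C:8](C)=[CH:4][N+](=O)[O-]>>C[N:2]1[N:9]=[C:5](C(F)(F)F)[C@@H:4]([N+](=O)[O-])[C:8]1(C)C`. On the left, N2 carries a methyl group and C5 a trifluoromethyl group, with N9 between them. In the alkene, C8 carries two methyl groups, and C4 carries a nitro group and a hydrogen. On the right, a ring of five atoms holds N2, N9, C5, C4 and C8. We see two bonds form, C5-C4 and N2-C8. C5-N9 is drawn triple on the left and double on the right, and C4-C8 drops to a single bond.

As drawn, from left to right, this step is a 1,3-dipolar cycloaddition of a nitrile imine to an alkene.

The forecaster reasoned that the trifluoromethyl group on C5 lowers the dipole's filled orbital, and that this weakens its match with the alkene. That should raise the barrier somewhat. The forecaster judged the two methyl groups on C8 to be the main obstacle. N2 would have to approach a carbon that becomes fully substituted in the ring, and the methyl group on N2 would add to that. Trading one carbon-carbon pi bond and one nitrogen-carbon pi bond for two new sigma bonds should be strongly exothermic. The forecaster thought the quaternary ring carbon and the lost conjugation between nitro group and alkene would take some of that back.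

Let us fix our convention: the level is ωB97M-V/def2-TZVP//B3LYP-D3(BJ)/def2-SVP in the gas phase, the energies are given in electronic energy and a barrier is counted from the separated molecules, unless something else is named. The calculation gives a barrier of 6.6 kcal/mol above the separated molecules, in electronic energy at ωB97M-V/def2-TZVP//B3LYP-D3(BJ)/def2-SVP in the gas phase. The blind forecast of 18.0 kcal/mol for the barrier in electronic energy above the separated molecules at ωB97M-V/def2-TZVP//B3LYP-D3(BJ)/def2-SVP in the gas phase turned out 11.4 kcal/mol too high.

Now we walk through the kinds of energy. With zero-point energy we write down a barrier of 7.5 kcal/mol above the separated molecules, in electronic energy with zero-point energy at ωB97M-V/def2-TZVP//B3LYP-D3(BJ)/def2-SVP in the gas phase. Enthalpy brings a barrier of 7.1 kcal/mol above the separated molecules, in enthalpy at ωB97M-V/def2-TZVP//B3LYP-D3(BJ)/def2-SVP in the gas phase. Harmonic free energy comes to a barrier of 21.8 kcal/mol above the separated molecules, in free energy (harmonic, 1 atm) at ωB97M-V/def2-TZVP//B3LYP-D3(BJ)/def2-SVP in the gas phase.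

The treatment of low modes after Grimme places each vibration's entropy between that of a harmonic oscillator and that of a free rotor, the softer the vibration the closer to the rotor, while zero-point energy and enthalpy stay harmonic. That treatment yields a barrier of 21.9 kcal/mol above the separated molecules, in free energy (low modes after Grimme, 1 atm) at ωB97M-V/def2-TZVP//B3LYP-D3(BJ)/def2-SVP in the gas phase. The molar standard state comes last, and with harmonic modes we have a barrier of 19.9 kcal/mol above the separated molecules, in free energy (harmonic, 1 M) at ωB97M-V/def2-TZVP//B3LYP-D3(BJ)/def2-SVP in the gas phase. With the low-mode treatment we arrive at a barrier of 20.0 kcal/mol above the separated molecules, in free energy (low modes after Grimme, 1 M) at ωB97M-V/def2-TZVP//B3LYP-D3(BJ)/def2-SVP in the gas phase.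

Where do we count from? So far our zero has been the separated molecules. Starting from the complex, we read a barrier of 11.0 kcal/mol above the complex of the two partners, in electronic energy at ωB97M-V/def2-TZVP//B3LYP-D3(BJ)/def2-SVP in the gas phase. How far apart do the two zeros lie? Counted from the complex of the two partners the barrier in electronic energy at B3LYP-D3(BJ)/def2-SVP in the gas phase is 7.3 kcal/mol higher than counted from the separated molecules. One caution: in a basis of this size each partner borrows the other's basis functions once the two are close, which lowers the complex and the transition state by a few kcal/mol against the separated molecules (basis-set superposition).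

Now we turn to where the step leads. The two sides show a reaction energy of -72.0 kcal/mol between the separate, relaxed molecules of the two sides, in electronic energy at ωB97M-V/def2-TZVP//B3LYP-D3(BJ)/def2-SVP in the gas phase. The blind forecast of -42.0 kcal/mol for the reaction energy in electronic energy between the separate, relaxed molecules of the two sides at ωB97M-V/def2-TZVP//B3LYP-D3(BJ)/def2-SVP in the gas phase turned out 30.0 kcal/mol too high. The path shows a reaction energy of -67.5 kcal/mol between the minima at the two ends of the path, in electronic energy at ωB97M-V/def2-TZVP//B3LYP-D3(BJ)/def2-SVP in the gas phase. The geometry method gives a reaction energy of -60.3 kcal/mol between the minima at the two ends of the path, in electronic energy at B3LYP-D3(BJ)/def2-SVP in the gas phase.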